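`CC(=O)c1ccc(-[c:4]2[n:8][n:7](C3CC3)[c:6](=O)[o:1]2)cc1`

A: On the five-membered ring, C4 carries a phenyl ring with an acetyl group para to it, and N7 carries a cyclopropyl group. C6, between N7 and O1, bears the carbonyl oxygen; N8 links C4 to N7.

B: Draw the whole step.

A: The full scheme is `CC(=O)c1ccc(-[c:4]2[n:8][n:7](C3CC3)[c:6](=O)[o:1]2)cc1>>CC(=O)c1ccc([C:4]#[N+:8][N-:7]C2CC2)cc1.O=[C:6]=[O:1]`. As drawn, from left to right, this step is a loss of carbon dioxide from a 1,3,4-oxadiazol-2(3H)-one to a nitrile imine.

B: Which bonds go?

A: C4-O1 and N7-C6 break. Carbon dioxide leaves with C6 and O1, and C4, N8 and N7 remain as the nitrile imine.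

B: What would one expect from the structures alone, before any energy?

A: The forecaster reasoned that the saddle point should pay for two partly broken sigma bonds and for the lost cyclic conjugation of the ring. It reasoned that the new pi bonds should not yet be fully formed there. It expected that cost to fix the height of the barrier. The forecaster judged the nitrile imine to be a high-energy species. It expected carbon dioxide to repay the lost ring stabilisation only in part and the electronic energy to end uphill.

B: How high does the barrier come out?

A: The setting, unless another is named: electronic energy, ωB97M-V/def2-TZVP//B3LYP-D3(BJ)/def2-SVP, the gas phase, with a barrier measured from the reactant at its lowest located minimum. The calculation gives a 62.0 kcal/mol barrier above the reactant at its lowest located minimum, in electronic energy at ωB97M-V/def2-TZVP//B3LYP-D3(BJ)/def2-SVP in the gas phase. The blind forecast of 40.0 kcal/mol for the barrier in electronic energy above the reactant at its lowest located minimum at ωB97M-V/def2-TZVP//B3LYP-D3(BJ)/def2-SVP in the gas phase turned out 22.0 kcal/mol too low.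

B: Now go through the other kinds of energy, with zero-point energy next.

A: Zero-point energy is the vibrational energy that a molecule keeps even in its lowest vibrational state. With it comes a 58.7 kcal/mol barrier above the reactant at its lowest located minimum, in electronic energy with zero-point energy at ωB97M-V/def2-TZVP//B3LYP-D3(BJ)/def2-SVP in the gas phase.

B: And enthalpy?

A: Next comes a 59.4 kcal/mol barrier above the reactant at its lowest located minimum, in enthalpy at ωB97M-V/def2-TZVP//B3LYP-D3(BJ)/def2-SVP in the gas phase.

B: And free energy?

A: The climb comes out as a 56.5 kcal/mol barrier above the reactant at its lowest located minimum, in free energy (harmonic, 1 atm) at ωB97M-V/def2-TZVP//B3LYP-D3(BJ)/def2-SVP in the gas phase.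

B: And the low modes?

A: Their treatment gives a 57.5 kcal/mol barrier above the reactant at its lowest located minimum, in free energy (low modes after Grimme, 1 atm) at ωB97M-V/def2-TZVP//B3LYP-D3(BJ)/def2-SVP in the gas phase.

B: And the standard state?

A: The pair for that standard state is a 56.5 kcal/mol barrier above the reactant at its lowest located minimum, in free energy (harmonic, 1 M) at ωB97M-V/def2-TZVP//B3LYP-D3(BJ)/def2-SVP in the gas phase and a 57.5 kcal/mol barrier above the reactant at its lowest located minimum, in free energy (low modes after Grimme, 1 M) at ωB97M-V/def2-TZVP//B3LYP-D3(BJ)/def2-SVP in the gas phase.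

B: What about the other starting point on the path?

A: That count is a 62.0 kcal/mol barrier above the minimum at the reactant end of the path, in electronic energy at ωB97M-V/def2-TZVP//B3LYP-D3(BJ)/def2-SVP in the gas phase.

B: Where does the step lead?

A: The calculation finds a reaction energy that comes to 41.3 kcal/mol between the minima at the two ends of the path, in electronic energy at B3LYP-D3(BJ)/def2-SVP in the gas phase. It also finds a reaction energy that comes to 47.7 kcal/mol between the minima at the two ends of the path, in electronic energy at ωB97M-V/def2-TZVP//B3LYP-D3(BJ)/def2-SVP in the gas phase. The step carries a reaction energy that comes to 52.9 kcal/mol between the separate, relaxed molecules of the two sides, in electronic energy at ωB97M-V/def2-TZVP//B3LYP-D3(BJ)/def2-SVP in the gas phase. The blind forecast of 20.0 kcal/mol for the reaction energy in electronic energy between the separate, relaxed molecules of the two sides at ωB97M-V/def2-TZVP//B3LYP-D3(BJ)/def2-SVP in the gas phase turned out 32.9 kcal/mol too low.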